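In the reaction `CC(C)O/[C:5](=[C:9](\C)[N-:8][N+:4]#[C:6]C)[CH3:7]>>CC(C)O[C:5](/[C:9](C)=[N:8]\[N:4]=[CH:6]\C)=[CH2:7]`, C7 is a methyl carbon attached to C5, and this same C5 carries the isopropoxy oxygen and a double bond to C9. C9 bears a methyl group of its own and is joined to N8. N8 carries the formal negative charge and is bonded to N4, which carries the formal positive charge and a triple bond to C6; a further methyl group sits on C6. As drawn, from left to right, this step is a [1,6] shift of hydrogen from a methyl group, cis to the dipole on the far carbon of the vinyl group, to the nitrile carbon of an N-vinyl nitrile imine, giving an azine. This shift is one of two rival steps of this nitrile imine, and this calculation does not show it to beat the other, ring closure to a 4H-pyrazole. Two bonds form or break as drawn: H7-C6 forms and H7-C7 breaks. Around them the drawing redistributes the multiple bonds along the chain: C7-C5 rises to a double bond, C5-C9 drops to a single bond, C9-N8 rises to a double bond, and the triple bond N4-C6 becomes a double bond. How long are the two bonds to H7 at the transition state? Has one of them come further than the other? What has happened in the chain by that point? Does the charge on H7 change in transit? Where between reactant and product does the transition state lie, how high is the barrier, and where does the step end? By bond order is meant the Wiberg bond order in the IAO basis, by charge the IAO charge, at B3LYP-D3(BJ)/def2-SVP. On the drawn ends of the path, the bonds to H7 are described by an H7-C7 distance of 1.11 Å at the reactant end of the path and an H7-C6 distance of 1.11 Å at the product end of the path. Between these ends stands a saddle point with a single imaginary frequency of 1269i cm-1, and the optimised structure there has 1.41 Å for H7-C6 and 1.33 Å for H7-C7 at the transition state. In terms of progress, H7-C6 stands at 44% of its change in bond order, and H7-C7 stands at 45% of its change in bond order. H7-C7 and H7-C6 are about equally far along at the transition state. The carbon part of the chain has a C7-C5 bond order of 1.25 at the transition state and a C5-C9 bond order of 1.41. Toward the nitrogen atoms stand a C9-N8 bond order of 1.31 and an N4-C6 bond order of 1.96. The travelling atom appears as H7 with a charge of 0.13 e at the reactant end of the path and as H7 with a charge of 0.12 e at the transition state. For the receiving end, the calculation shows C6 with a charge of -0.04 e at the reactant end of the path and C6 with a charge of 0.00 e at the transition state. The transition state is central, and the path runs in one stage. The energies remain. The setting, unless another is named: electronic energy with zero-point energy, ωB97M-V/def2-TZVP//B3LYP-D3(BJ)/def2-SVP, the gas phase, with a barrier measured from the minimum at the reactant end of the path. For the climb to the saddle point, the calculation gives a barrier that comes to 17.6 kcal/mol above the minimum at the reactant end of the path, in electronic energy with zero-point energy at ωB97M-V/def2-TZVP//B3LYP-D3(BJ)/def2-SVP in the gas phase. The step as a whole comes out with a reaction energy that comes to -31.5 kcal/mol between the minima at the two ends of the path, in electronic energy with zero-point energy at ωB97M-V/def2-TZVP//B3LYP-D3(BJ)/def2-SVP in the gas phase.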